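Question: how does `C[C@@H](O)C(=O)C(N)=O` split into `CC=C=O` and `NC(=O)O` in a single step, what does the saddle point look like, and what does the step cost?

Answer. The labelled reaction is `C[C@@H:1]([OH:8])[C:9](=O)[C:7](N)=O>>C[CH:1]=[C:9]=O.N[C:7](=O)[OH:8]`. In the reactant C1 is a stereocentre that carries a methyl group, a hydrogen, the hydroxyl oxygen O8 and the ketone carbon C9. C9 is bonded in turn to C7, the carbonyl carbon of a primary amide. O8 keeps its hydrogen on both sides of the equation.

Comparing the drawn structures gives the list of changes. C7-O8 forms, so the hydroxyl group sits on the amide carbon in the product. C9-C7 breaks and C1-O8 breaks, which separates the two fragments. C1-C9 rises to a double bond and, with the carbonyl group on C9, makes up the ketene unit. The four reacting atoms C1, O8, C7 and C9 form a four-membered ring at the transition state.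

What are the distances in that ring? The calculation gives C7-O8 at 1.58 Å and C9-C7 at 1.71 Å and C1-O8 at 2.11 Å at the transition state.

How much bonding do these distances carry? For what comes next, the bond orders are of Wiberg's kind, in the IAO basis and the charges are IAO charges, at B3LYP-D3(BJ)/def2-SVP on the data set's geometries. The calculation gives a C7-O8 bond order of 0.67 at the transition state and a C1-C9 bond order of 1.15. For the two breaking bonds, the bond order of C1-O8 at the transition state, 0.29, is smaller than that of C9-C7, 0.60.

How far has each bond come between reactant and product? By the calculated shares, C7-O8 has made 65% of its change in bond order at the transition state, and C1-O8 has made 71% of its change in bond order. For the carbon-carbon bond, C9-C7 has made 34% of its change in bond order. Set against each other, at the transition state, C7-O8 is further along than C9-C7, and C1-O8 is further along than C9-C7 at the transition state. The calculation also gives a synchronicity of 0.80 at the transition state.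

Where does the saddle point stand between the two sides? In the calculation, on average the three forming and breaking bonds stand at 56% of their change in bond order at the transition state, and the saddle point is central.

How is charge spread over the migrating hydroxyl oxygen and the carbon it leaves? The calculation gives O8 with a charge of -0.56 e at the transition state and C1 with a charge of 0.03 e.

Now the energies. In this answer, energies are given in electronic energy at B3LYP-D3/TZVP in the gas phase, unless something else is named, and a barrier is counted from the reactant as the data set optimised it on its own. The saddle point and the energies, at B3LYP-D3/TZVP, come from the RGD1 data set, which assigned the saddle point to this reaction with a trained classifier and reports no path followed from it at a DFT level; ours, on the data set's geometries, are the bond orders and charges, at B3LYP-D3(BJ)/def2-SVP.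

How high is the barrier? The calculation gives an 82.2 kcal/mol barrier in electronic energy at B3LYP-D3/TZVP in the gas phase (above the reactant as the data set optimised it on its own).

How do the two sides compare? The calculation gives a reaction energy of 17.8 kcal/mol in electronic energy at B3LYP-D3/TZVP in the gas phase (between the molecules of the two sides, each as the data set optimised it on its own).

What does the way back cost? For the back reaction the calculation gives a reverse barrier of 64.4 kcal/mol in electronic energy at B3LYP-D3/TZVP in the gas phase (above the separate products, each as the data set optimised it on its own).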